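`C[c:10]1[n:3][n:8][cH:7][n:9][n:2]1.C[CH:1]=[CH2:11]>>C[C@:10]12[N:3]=[N:8][C@H:7]([N:9]=[N:2]1)[CH2:11][C@@H:1]2C`

`C[c:10]1[n:3][n:8][cH:7][n:9][n:2]1.CS[CH:1]=[CH2:11]>>CS[C@H:1]1[C@:10]2(C)[N:3]=[N:8][C@@H:7]([N:9]=[N:2]2)[CH2:11]1`

The two reactions shown share their class: either one, taken from left to right as drawn, is a Diels-Alder reaction of an azine with an alkene or allene.

Both reactions have the same azine on the left-hand side: a six-membered ring of four nitrogens and two carbons, with a methyl group on one ring carbon and a hydrogen on the opposite one. By label, the carbon with the methyl group is C10 and the carbon with the hydrogen is C7. Beside the azine stands an alkene, its double bond being C1-C11, with C11 a methylene end. The right-hand side of each reaction is one bridged molecule, and all the nitrogens are still in it. The right-hand side has the new bonds C10-C1 and C7-C11. No bond breaks as drawn. C1-C11 drops to a single bond, N2-N9 and N3-N8 each rise to a double bond, and C10-N2, C10-N3, N9-C7 and N8-C7 each drop to a single bond. C10 and C7 are now bridgeheads, linked through N3-N8, through N2-N9 and through C1-C11. The one changed group stands on C1: a methyl group in the methyl member, a methylthio group, attached through its sulfur, in the methylthio member. On the left-hand side it sits directly on C1, an atom of the alkene double bond whose bonds change. On the right-hand side it is on C1 again, next to bridgehead C10, with C11 between it and C7.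

Lower means further towards the negative; at 1.0 kcal/mol or less apart, two reaction energies are too close to call; a reaction energy is, for both members, the difference between the separate, relaxed molecules of the two sides, left-hand side subtracted from right-hand side; the same structures, those optimised at B3LYP-D3(BJ)/def2-SVP, are used at both levels; what is compared throughout is the electronic reaction energy in the gas phase.

Taken at B3LYP-D3(BJ)/def2-SVP, the reaction energy is -22.6 kcal/mol in the methyl member's case and -20.8 kcal/mol in the methylthio member's; the difference comes to 1.8 kcal/mol, and the lower value belongs to the methyl member.

The reaction energies at B3LYP-D3(BJ)/def2-TZVP are -17.6 kcal/mol (the methyl member) and -14.8 kcal/mol (the methylthio member), so that the methyl member lies 2.8 kcal/mol lower.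

The methylthio member's reaction energy less the methyl member's equals the energy of an exchange on paper, in which the methylthio member's reaction runs forwards and the methyl member's backwards.

Putting B3LYP-D3(BJ)/def2-TZVP in place of B3LYP-D3(BJ)/def2-SVP shifts the methyl member's reaction energy by +5.0 kcal/mol and the methylthio member's by +6.0 kcal/mol; the difference reads +1.8 kcal/mol at B3LYP-D3(BJ)/def2-SVP and +2.8 kcal/mol at B3LYP-D3(BJ)/def2-TZVP and so changes by 1.0 kcal/mol.

The count for this class covers 319 pairs built from 277 reactions: one reaction energy shifts by 5.9 kcal/mol and a pair's difference by 0.6 kcal/mol (median sizes); in eight pairs out of ten the difference changes by 1.2 kcal/mol at most; for the 233 pairs that can be ranked at B3LYP-D3(BJ)/def2-SVP, the ranking at B3LYP-D3(BJ)/def2-TZVP is the same in 206, reversed in none and too close to call in 27; this pair is one of the pairs counted for the class.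

In the case of one more pair from this class, estimate the difference at B3LYP-D3(BJ)/def2-TZVP by the one at B3LYP-D3(BJ)/def2-SVP; eight times out of ten the two lie within 1.2 kcal/mol; of the 233 ranked pairs the ranking survives in 206; single reaction energies are shifted at least twice as much, 5.9 kcal/mol against 0.6 kcal/mol in the median; the accuracy of either level is not what these counts test.

In this pair the difference changes by 1.0 kcal/mol, within the rule's 1.2 kcal/mol; the methyl member stays the lower member, at B3LYP-D3(BJ)/def2-SVP and at B3LYP-D3(BJ)/def2-TZVP.

How often such an estimate holds was counted on some computed cases of the class; for further cases it may hold less often.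

With the geometries unchanged, a better level, ωB97M-V/def2-TZVP, gives reaction energies of -25.9 kcal/mol for the methyl member and -23.1 kcal/mol for the methylthio member.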